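`C[Si](C)(C)[C:7](/[CH:3]=[CH:5]\[CH:1]=[CH2:6])=[O:9]`

The forecaster pictured a chain closing on itself, with the carbonyl oxygen O9 at one end and the terminal carbon C6 at the other. Draw it out and the atoms are easy to place. The starting material is `[CH2:6]=[CH:1]/[CH:5]=[CH:3]\[C:7](=[O:9])[Si](C)(C)C`, and the product is `C[Si](C)(C)[C:7]1=[CH:3][CH:5]=[CH:1][CH2:6][O:9]1`. A trimethylsilyl group stands on C7, and C7 also carries O9 as a carbonyl. From C7 the chain runs through C3, C5 and C1 to the methylene end C6, with double bonds at C3-C5 and C1-C6. In the ring product, O9 is tied to both C7 and C6. C6-O9 forms. C1-C5 and C3-C7 rise to double bonds, while C6-C1, C5-C3 and C7-O9 drop to single bonds. The silicon-carbon bond stays as drawn.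

The step drawn here, read from left to right, is a 6 pi electrocyclic ring closure.

The forecaster reasoned that oxygen would be a poor partner compared with carbon. It thought the carbonyl pi bond strong and polarized, and it judged the new carbon-oxygen bond a weak one. The forecaster argued that the barrier would therefore not be a low one. It thought the silyl group would lower the energy of the carbonyl pi system. The forecaster expected that group to trim the barrier a little, and it expected no penalty at the unsubstituted C6. The forecaster pictured the ring still loose at the transition state. It expected the forming distance to be a good deal longer than the product bond but far shorter than a van der Waals contact. The forecaster judged the bond changes along the chain to be evenly poised, and it called the transition state central.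

Now for the calculation, where what follows is free energy (harmonic, 1 M) at B3LYP-D3(BJ)/def2-TZVP on geometries from B3LYP-D3(BJ)/def2-SVP in the gas phase wherever nothing else is named, with each barrier counted from the minimum at the reactant end of the path. Following the atoms from chain to ring, the path has a single stage. How high is the climb? Keeping the structures of the saddle point and of the minima on both sides as B3LYP-D3(BJ)/def2-SVP gave them, the barrier in free energy (harmonic, 1 M) above the minimum at the reactant end of the path in the gas phase is 13.2 kcal/mol at B3LYP-D3(BJ)/def2-SVP, 13.6 kcal/mol at M06-2X/def2-TZVP, 13.2 kcal/mol at ωB97M-V/def2-TZVP, 14.9 kcal/mol at ωB97X-D/def2-SVP and 12.6 kcal/mol at B3LYP-D3(BJ)/def2-TZVP. The blind forecast of 22.0 kcal/mol for the barrier in free energy (harmonic, 1 M) above the minimum at the reactant end of the path at B3LYP-D3(BJ)/def2-TZVP//B3LYP-D3(BJ)/def2-SVP in the gas phase was 9.4 kcal/mol too high.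

Anyone choosing a reaction medium asks about that next. Going from the gas phase to the SMD (solvation model based on density) continuum model of toluene at B3LYP-D3(BJ)/def2-SVP, in electronic energy, moves the barrier, counted from the minimum at the reactant end of the path, by 0.3 kcal/mol, which counts as about the same. Going from the gas phase to the SMD (solvation model based on density) continuum model of acetonitrile at B3LYP-D3(BJ)/def2-SVP, in electronic energy, moves the barrier, counted from the minimum at the reactant end of the path, by 0.2 kcal/mol, which counts as about the same. As for the balance between the open chain and the ring, the calculation arrives at a -5.0 kcal/mol reaction energy in free energy (harmonic, 1 M) between the minima at the two ends of the path at B3LYP-D3(BJ)/def2-TZVP//B3LYP-D3(BJ)/def2-SVP in the gas phase.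

Then the new bond itself. In the finished ring the structure has C6-O9 at 1.43 Å at the product end of the path. The optimised saddle point has C6-O9 at 2.01 Å at the transition state. The forecast of 2.05 Å for C6-O9 was 0.04 Å too long, which counts as a hit.

A chemist also wants to know how the electrons stand at that moment, and the charges are IAO charges and the bond orders are of Wiberg's kind, in the IAO basis, at B3LYP-D3(BJ)/def2-SVP. Take the two atoms that meet. The open chain has -0.24 e on C6 at the reactant end of the path and -0.42 e on O9. The saddle point has -0.13 e on C6 at the transition state and -0.38 e on O9.

How far have the bonds come? The new link carries a bond order of 0.36 for C6-O9, and C6-O9 stands at 35% of its change in bond order. The two bonds headed for double-bond character show a bond order of 1.41 for C1-C5 and a bond order of 1.30 for C3-C7. The three headed for single-bond character show a bond order of 1.45 for C6-C1, a bond order of 1.41 for C5-C3 and a bond order of 1.54 for C7-O9. The blind forecast that the transition state would be central does not hold: this is an early transition state.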